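In `CO[C:4]([CH:1]=[CH2:3])=[CH2:8].[CH2:7]=[S:5]>>CO[C:4]1=[CH:1][CH2:3][CH2:7][S:5][CH2:8]1`, the methoxy group sits on C4 of the diene `[CH2:3]=[CH:1][C:4](=[CH2:8])OC`, and C4 is bonded to the reacting methylene end C8. The other reacting end, C3, is a methylene carbon bonded to C1, which carries one hydrogen. The thiocarbonyl compound `[CH2:7]=[S:5]` has a methylene carbon, C7, double-bonded to S5, and S5 carries no other substituent. The step drawn here, read from left to right, is a hetero-Diels-Alder reaction of a diene with a thiocarbonyl compound. Two bonds form: C3-C7 joins carbon to carbon, and C8-S5 joins the diene end C8 to sulfur. C3-C1, C4-C8 and C7-S5 each drop to a single bond, and C1-C4 rises to a double bond. The product `CO[C:4]1=[CH:1][CH2:3][CH2:7][S:5][CH2:8]1` is a six-membered ring in which S5 now bears two carbons, C7 and C8, and C4, with its methoxy group, is an alkene carbon of the ring. Electronic energies in the gas phase, barriers from the separated molecules; both levels on geometries from B3LYP-D3(BJ)/def2-SVP. At M06-2X/def2-TZVP this step's barrier is 7.4 kcal/mol, at ωB97M-V/def2-TZVP 8.8 kcal/mol: a move by +1.4 kcal/mol. In its class the 148 steps computed alike have a median move of +0.6 kcal/mol; the middle eight tenths reach from -0.5 kcal/mol to +1.2 kcal/mol: this step lies over the upper end of that span. In size the class's median move, +0.6 kcal/mol, stays under the allowance, so the allowance matters more; for a next step computed alike expect the barrier at ωB97M-V/def2-TZVP within 1.1 kcal/mol of its barrier at M06-2X/def2-TZVP plus the class's median: for eight of ten or more of the counted steps the allowance was enough. This step's own barriers, 7.4 kcal/mol at M06-2X/def2-TZVP and 8.8 kcal/mol at ωB97M-V/def2-TZVP, differ by 1.4 kcal/mol; after the median is added the sum, 8.0 kcal/mol, stands 0.8 kcal/mol away, within the allowance; that allowance is the span's longer side from the median: a step can lie beyond the end nearer the median and within the allowance. This step does not belong to the 148 steps counted.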